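We have the whole step on the board, `COC[N:4]=[N+:3]=[N-:5].c1coc([C:8]#[CH:1])n1>>COC[n:4]1[n:3][n:5][c:8](-c2ncco2)[cH:1]1`, and we start with the groups on the reacting atoms. N4 carries the methoxymethyl group, N3 sits in the middle of the azide chain, and N5 is its free end. On the other partner, C1 carries a hydrogen and C8 carries the oxazole ring, attached at the ring carbon between oxygen and nitrogen. Two bonds form, N4-C1 and N5-C8. The product holds a five-membered ring of three nitrogens and two carbons.

The step drawn here, read from left to right, is a 1,3-dipolar cycloaddition of an azide to an alkyne.

What should the climb cost? The forecaster reasoned that both partners must bend out of linearity. It reasoned that no strong polarization would steer the approach. The forecaster expected the oxazole ring to lower the empty orbital of the alkyne somewhat, for a small acceleration. It thought the methoxymethyl group would do little electronically. And the energy of the whole step? The forecaster reasoned that two pi bonds would be traded for two new sigma bonds and a triazole ring. It expected conjugation with the oxazole ring to make the release of energy somewhat greater.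

Before we write any energy on the board, we fix the convention: barriers are counted from the separated molecules; unless something else is named they are given in electronic energy, in the gas phase, at ωB97M-V/def2-TZVP//B3LYP-D3(BJ)/def2-SVP. The climb to the saddle point comes first, and the calculation gives an 18.3 kcal/mol barrier in electronic energy above the separated molecules at ωB97M-V/def2-TZVP//B3LYP-D3(BJ)/def2-SVP in the gas phase. The blind forecast of 23.0 kcal/mol for the barrier in electronic energy above the separated molecules at ωB97M-V/def2-TZVP//B3LYP-D3(BJ)/def2-SVP in the gas phase came out 4.7 kcal/mol too high.

Now we keep those same geometries and change the method. With the saddle point and the minima on both sides kept as optimised at B3LYP-D3(BJ)/def2-SVP, the barrier in electronic energy above the separated molecules in the gas phase comes to 13.2 kcal/mol at B3LYP-D3(BJ)/def2-SVP, 20.6 kcal/mol at M06-2X/def2-TZVP, 12.6 kcal/mol at PBE0-D3(BJ)/def2-SVP, 16.0 kcal/mol at PBE0-D3(BJ)/def2-TZVP and 18.3 kcal/mol at ωB97M-V/def2-TZVP. Each of these can be set against the level of the geometry itself, and we take them one at a time. Going from B3LYP-D3(BJ)/def2-SVP to M06-2X/def2-TZVP//B3LYP-D3(BJ)/def2-SVP, in electronic energy in the gas phase, raises the barrier, counted from the separated molecules, by 7.4 kcal/mol. Then, going from B3LYP-D3(BJ)/def2-SVP to PBE0-D3(BJ)/def2-SVP//B3LYP-D3(BJ)/def2-SVP, in electronic energy in the gas phase, moves the barrier, counted from the separated molecules, by 0.6 kcal/mol, which counts as about the same. Finally, going from B3LYP-D3(BJ)/def2-SVP to PBE0-D3(BJ)/def2-TZVP//B3LYP-D3(BJ)/def2-SVP, in electronic energy in the gas phase, raises the barrier, counted from the separated molecules, by 2.8 kcal/mol.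

That leaves where the step leads, and we read the end of the path in three ways. We write down a reaction energy in electronic energy between the minima at the two ends of the path at B3LYP-D3(BJ)/def2-SVP in the gas phase that comes to -69.4 kcal/mol. The calculation arrives at a reaction energy in electronic energy between the minima at the two ends of the path at ωB97M-V/def2-TZVP//B3LYP-D3(BJ)/def2-SVP in the gas phase that comes to -72.3 kcal/mol. Next comes a reaction energy in electronic energy between the separate, relaxed molecules of the two sides at ωB97M-V/def2-TZVP//B3LYP-D3(BJ)/def2-SVP in the gas phase that comes to -78.1 kcal/mol. The blind forecast of -58.0 kcal/mol for the reaction energy in electronic energy between the separate, relaxed molecules of the two sides at ωB97M-V/def2-TZVP//B3LYP-D3(BJ)/def2-SVP in the gas phase came out 20.1 kcal/mol too high.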